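`N#Cc1ccc([N:2]=[N+:3]=[N-:5])cc1.C[Se][CH:7]=[CH2:9]`

How do this azide and this selenium-bearing alkene join into one ring?

Good question; let us begin with what the drawing shows. Start with the azide, a chain of three nitrogen atoms. N2 is bonded to a benzene ring, and that ring carries a cyano group on the carbon opposite. N3 stands in the middle of the chain with a formal plus charge, and N5 at the free end has a formal minus charge. Now the alkene. C7 and C9 share the double bond. C7 bears one hydrogen and the selenium atom, whose other neighbour is a methyl group, while C9 is a bare methylene end. Here is the whole step as drawn: `N#Cc1ccc([N:2]=[N+:3]=[N-:5])cc1.C[Se][CH:7]=[CH2:9]>>C[Se][C@H:7]1[N:5]=[N:3][N:2](c2ccc(C#N)cc2)[CH2:9]1`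

The step drawn here, read from left to right, is a 1,3-dipolar cycloaddition of an azide to an alkene.

Read the right-hand side atom by atom. N2-C9 is a new bond, and N5-C7 is a new bond. The atoms N2, N3, N5, C7 and C9 now make a ring of five. In that ring C9-C7 drops to a single bond, and N2-N3 drops to a single bond. N2 keeps its benzene ring, C7 keeps its selenium, and N3 and N5 are joined by a double bond. C7 now has four different neighbours: hydrogen, selenium, N5 and C9. The methyl group on selenium and the cyano group on the benzene ring come through unchanged as drawn.

The drawing leaves the energies open, and it leaves open how the two new bonds share the work. So we turn to the calculation. For the numbers, here the level is B3LYP-D3(BJ)/def2-SVP in the gas phase, energies are told in electronic energy and a barrier is measured from the complex of the two partners, save where something else is named. Bond orders are Wiberg bond orders in the IAO basis.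

Where does the transition state lie? The transition state is reached at 45% of the stretch of the path in which the bonds change. How far have the two forming bonds come there? At the transition state the two forming bonds stand, on average, at 35% of their change in bond order; under 40% counts as early and over 60% as late, so it is early; the per cent of the stretch measures something else, the place on the way.

Now for the height of this point on the energy profile. For this step the calculation finds a 20.9 kcal/mol barrier at B3LYP-D3(BJ)/def2-SVP in the gas phase, in electronic energy, above the complex of the two partners. Beside it stands a 25.2 kcal/mol barrier at ωB97M-V/def2-TZVP//B3LYP-D3(BJ)/def2-SVP in the gas phase, in electronic energy, above the complex of the two partners.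

Look next at the pairs N2 and C9, N5 and C7. In the calculation, 51% of the way along the stretch of the path in which the bonds change, the electronic energy at B3LYP-D3(BJ)/def2-SVP in the gas phase lies 20.6 kcal/mol above the complex of the two partners; N2-C9 measures 2.07 Å (bond order 0.41), N5-C7 measures 2.10 Å (0.43). Do N5-C7 and N2-C9 change together, or one after the other? Along the path N5-C7 and N2-C9 change together. Along the path the bonds change in one stage.

Stay with the same two pairs, N2 with C9 and N5 with C7, and move along the path. By the calculation, 100% of the way along the stretch of the path in which the bonds change, the electronic energy at B3LYP-D3(BJ)/def2-SVP in the gas phase lies 13.4 kcal/mol below the complex of the two partners; N2-C9 measures 1.57 Å (bond order 0.92), N5-C7 measures 1.55 Å (0.96). The point at 100% of that stretch is not the path's end: its energy stands 8.7 kcal/mol above the minimum at the product end of the path. The step has a reaction energy of -22.1 kcal/mol at B3LYP-D3(BJ)/def2-SVP in the gas phase, in electronic energy, between the minima at the two ends of the path.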